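`COc1ccccc1[CH2:1][CH2:3][S@@:6](C)=[O:2]>>COc1ccccc1[CH:1]=[CH2:3].C[S:6][OH:2]`

`C[S@@:6](=[O:2])[CH2:3][CH2:1]c1ccco1>>C[S:6][OH:2].c1coc([CH:1]=[CH2:3])c1`

The pair shown is made of two reactions of a single class: each time, from left to right as drawn, a sulfoxide syn elimination.

The one change between the two structures is the group on C1: a 2-methoxyphenyl group in the 2-methoxyphenyl member, a 2-furyl group in the 2-furyl member. On the left-hand side of each reaction stands a single molecule, a sulfoxide whose sulfur S6 bears O2, a methyl group and the chain atom C3; C3 is joined to C1, and C1 bears H1 and the varied group. On the right-hand side stand two molecules: an alkene made of C1 and C3, with the varied group on C1, and a small molecule in which S6 bears the methyl group and O2, and O2 bears the former H1. The new bond is H1-O2; H1-C1 breaks and C3-S6 is lost; C1-C3 rises to a double bond, and the sulfur-oxygen bond, drawn double on the left, is drawn single on the right. On both sides the varied group sits directly on C1, an atom whose bonds change. The 2-methoxyphenyl group is a six-membered carbon ring with a methoxy group, the 2-furyl group a five-membered ring with one oxygen atom. In the 2-methoxyphenyl member the methoxy-bearing ring carbon stands two bonds from C1, in the 2-furyl member the ring oxygen.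

Neither kind of energy has structures of its own: structures and harmonic frequencies are those of B3LYP-D3(BJ)/def2-SVP; one definition serves both members: right-hand side less left-hand side, taken between the separate, relaxed molecules of the two sides; a difference of 1.0 kcal/mol or less is too close to call; above that, the lower reaction energy is the more negative or less positive one; neither the level nor the medium changes: each number is a reaction energy at B3LYP-D3(BJ)/def2-SVP in the gas phase; free energy is meant at 298.15 K, with each molecule as an ideal gas at 1 atm; two product molecules have more free motion than the one reactant had, and only the free energy counts that gain of entropy.

The 2-methoxyphenyl member's reaction energy in electronic energy amounts to 12.2 kcal/mol, the 2-furyl member's to 7.1 kcal/mol; the difference comes to 5.1 kcal/mol, and the lower value belongs to the 2-furyl member.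

In free energy, -3.5 kcal/mol is computed as the reaction energy of the 2-methoxyphenyl member, -7.1 kcal/mol as that of the 2-furyl member: the 2-furyl member is lower in reaction energy by 3.6 kcal/mol.

The 2-furyl member's reaction energy less the 2-methoxyphenyl member's equals the energy of an exchange on paper, in which the 2-furyl member's reaction runs forwards and the 2-methoxyphenyl member's backwards.

The step from electronic energy to free energy changes the reaction energy of the 2-methoxyphenyl member by -15.7 kcal/mol and that of the 2-furyl member by -14.2 kcal/mol; the difference was -5.1 kcal/mol and becomes -3.6 kcal/mol: a change of 1.5 kcal/mol.

In this class, where 80 pairs of 76 reactions are counted, 0.8 kcal/mol is the median size of a difference's change, 15.6 kcal/mol that of a reaction energy's shift; in eight pairs out of ten the change is 1.4 kcal/mol or less; ranking is possible in electronic energy for 46 pairs: in free energy the ranking comes out the same in 36, opposite in none, too close to call in 10; this pair was itself counted for the class.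

If a further pair from the class is to be judged, the difference in electronic energy serves as the estimate in free energy, to within 1.4 kcal/mol eight times out of ten; in 36 of the 46 ranked pairs the lower member stays the same; a difference changes by 0.8 kcal/mol in the median, a reaction energy on its own shifts by 15.6 kcal/mol: at least twice as much; the counts compare one setting with the other and give no verdict on the harmonic treatment.

For this pair the rule is off by 1.5 kcal/mol, a miss outside the 1.4 kcal/mol that covers eight pairs in ten; in electronic energy as in free energy, the lower reaction energy belongs to the 2-furyl member.

How often such an estimate holds was counted on some computed cases of the class; for further cases it may hold less often.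

The def2-SVP basis is too small for the bonds of oxidised sulfur. On the same geometries the more reliable ωB97M-V/def2-TZVP gives electronic reaction energies of +20.0 kcal/mol for the 2-methoxyphenyl member and +16.1 kcal/mol for the 2-furyl member. In free energy that makes +4.3 kcal/mol for the 2-methoxyphenyl member, which is uphill, not downhill.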